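Which bonds change in the step `C[O:5][C:3][CH2:4]C(F)(F)F>>C[O:5]/[CH:3]=[CH:4]\C(F)(F)F`, and how high is its barrier?

On the reactant side C3 carries the methoxy group through O5, is joined to C4, and bears no hydrogen. C3 is a carbene carbon, with two bonds drawn to it. C4 is a methylene carbon: it bears H4, a further hydrogen and the trifluoromethyl group. Each of the two reacting carbons thus carries one of the two substituents. On the product side C3 bears O5, the former H4 and a double bond to C4, and C4 bears one hydrogen and the trifluoromethyl group.

Set atom by atom against each other, the two sides share one heavy-atom chain: methyl carbon, O5, C3, C4, trifluoromethyl carbon. The one atom with a new partner is H4, which stands on C4 in the reactant and on C3 in the product. The step is therefore the shift of one hydrogen between neighbouring carbons, one molecule going to one molecule, with no ring drawn on either side. H4-C4 breaks and H4-C3 forms. C4-C3 rises to a double bond, and the product is an enol ether. O5-C3 is drawn as a single bond on both sides. The methyl group and the carbon-fluorine bonds are the same on both sides, and the further hydrogen stays on C4. The methoxy and trifluoromethyl groups are drawn cis to each other across the double bond, and each of its carbons carries one hydrogen.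

Each number in a solvent rests on single points at the gas-phase geometries, in electronic energy at B3LYP-D3(BJ)/def2-SVP, and is set against the gas phase; the barrier is counted from the minimum at the reactant end of the path; up to 0.5 kcal/mol counts as about the same. The shift of H4 has a barrier of 23.1 kcal/mol in the gas phase in the calculation. For acetonitrile, the conductor-like model raises the barrier by 1.1 kcal/mol; SMD raises it by 0.9 kcal/mol. For toluene, the conductor-like model raises the barrier by 0.7 kcal/mol; SMD raises it by 0.2 kcal/mol: the second counts as about the same as in the gas phase. Between the two solvents in the conductor-like model the barrier differs by 0.4 kcal/mol, which counts as about the same. By charge is meant the IAO charge. The named atoms are C3, the carbene carbon of the reactant; C4, its methylene neighbour; O5, the methoxy oxygen; and H4, the hydrogen that shifts between the two carbons; at them H4-C4 breaks, H4-C3 forms and C4-C3 rises to a double bond. The named atoms bear 0.11 e more charge, whatever its sign, at the transition state than at the reactant end of the path. Take 100 steps computed alike whose named atoms bear over 0.10 e more charge, signs aside, at the transition state: acetonitrile in the conductor-like model lowers the barrier in 62 of them, leaves it about the same in 21 and raises it in 17; this step is among the 17 with the higher barrier; in SMD acetonitrile raises this step's barrier.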